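`CC[C:1](=O)[O:8]/[C:7](C)=[N:6]/C`

The bonds to be made and broken, N6-C1 and O8-C1, stand in the labelled reaction `CC[C:1](=O)[O:8]/[C:7](C)=[N:6]/C>>CC[C:1](=O)[N:6](C)[C:7](C)=[O:8]`. The step drawn here, read from left to right, is a Mumm rearrangement. The reactant is an open-chain molecule in which the carbonyl carbon C1, bearing an ethyl group, is bound to O8, and O8 is bound to C7, a carbon that carries a methyl group and a double bond to N6. The nitrogen N6 bears a methyl group and has no bond to C1 in this molecule; it stands at one end of the atom chain C1, O8, C7, N6, with C1 at the other end. The product is an isomer of the reactant, an open-chain imide in which N6 holds two carbonyl groups, the one at C1 and the one at C7. N6-C1 is the new bond on the product side, and O8-C1 is gone. C7-O8 rises to a double bond, the carbonyl group of an acetyl unit, and C7-N6 drops to a single bond. Throughout this class one molecule becomes another; the two reaction energies told here are taken between the reactant and the product, each at its lowest located minimum, as the product side's energy less the reactant side's; the level is B3LYP-D3(BJ)/def2-SVP in the gas phase, for geometries and harmonic frequencies too; free energies are for ideal gases at 298.15 K, each species at 1 atm. This step has an electronic reaction energy of -19.2 kcal/mol; in free energy it stands at -17.0 kcal/mol: a correction of +2.2 kcal/mol. +1.4 kcal/mol is the entropy term by itself: with the count of molecules unchanged, translation carries over and rotation nearly so; the remaining +0.8 kcal/mol of the correction comes from zero-point energy and thermal enthalpy. Class aside, over 14,077 computed steps in which one molecule becomes another, none larger than 26 non-hydrogen atoms, the corrections centre on a median of 0.0 kcal/mol, with four in five between -1.7 kcal/mol and +2.8 kcal/mol; a step of an unknown class can go by its electronic reaction energy alone, give or take 2.8 kcal/mol. +1.7 kcal/mol is the median correction of 147 counted steps of this one class; four in five of them lie from +1.0 kcal/mol to +2.3 kcal/mol; this step lies inside that range. With the class known, add 1.7 kcal/mol to a further step's electronic reaction energy to get the one in free energy, with a margin of 0.7 kcal/mol, that range's farthest reach from its median; such a margin covers the correction alone and says nothing of how accurate either reaction energy is. Here the rule by the count of molecules leaves -19.2 kcal/mol as it stands, and the calculation gives -17.0 kcal/mol: a gap of 2.2 kcal/mol, inside that rule's margin of 2.8 kcal/mol. The class's rule on this step: -19.2 kcal/mol plus 1.7 kcal/mol gives -17.5 kcal/mol, 0.5 kcal/mol from the computed -17.0 kcal/mol, inside the class's margin of 0.7 kcal/mol; of the two the class's rule lands nearer.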